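I begin with what the forecaster could see: the structures, the two bonds that change, the level and the medium. It could see no number from the calculation. Here is the reaction: `Fc1ccc2NC(/C(c2c1)=C\c1c(c(NC(CC[N:8](CCC[CH2:5][Br:2])C(C)(C)C)=O)c[nH]1)C)=O>>c1(c([nH]cc1NC(=O)CC[N+:8]1(C(C)(C)C)CCC[CH2:5]1)/C=C1/c2cc(ccc2NC1=O)F)C.[Br-:2]`. What happens here is a displacement of bromide by an amine of the same chain, which closes a ring. I read the drawing. N8 carries a tert-butyl group, a propanamide chain and a four-carbon chain that ends at C5 and Br2. N8-C5 forms and C5-Br2 breaks. The products are a cation with a five-membered ring and a bromide anion.

Now the forecaster's reasoning. The forecaster reasoned that the neutral reactant would give a separated cation and anion. The forecaster argued that nothing in the gas phase would cushion the charges, so the barrier should pay for much of the charge separation. It expected the five-membered closure to be favourable, with a nearly collinear approach of N8, C5 and Br2. The tert-butyl group on N8 should hinder the approach to C5. The forecaster thought that the amide hydrogen could reach the departing bromide and stabilise it. The forecaster concluded that these effects would bring the barrier under that of a simple amine and alkyl bromide pairing. The forecaster reasoned that costly charge separation would stretch C5-Br2 strongly. The forecaster judged that N8-C5 should be fairly advanced, and that the tert-butyl group and the ring would keep it somewhat long.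

I turn to the calculation. A neural network potential named OrbMol v2 provided both energies and geometries. Energies are gas-phase electronic energy, counted from the reactant-side minimum. I take the height of the step first. The climb comes out as a barrier of 26.9 kcal/mol. The blind forecast of 25.0 kcal/mol for the barrier ended up 1.9 kcal/mol too low. The other side of the step comes in with a reaction energy that comes to -5.0 kcal/mol from the first minimum to the last, where the products lie together as an ion pair. A single initial conformer underlies the barrier.

Now the geometry, and I commit to the breaking bond first. The reactant has C5-Br2 measuring 1.95 Å at the path's start. The optimised saddle point has C5-Br2 of length 2.52 Å in the transition state. The forecast of 2.60 Å for C5-Br2 turned out 0.08 Å too long. I want bond orders as well. GFN2-xTB yielded the bond orders, of Wiberg's kind. The calculation assigns a C5-Br2 bond order of 0.53 in the transition state. The saddle point also carries an N8-C5 bond order of 0.34.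

One bond remains. The product has an N8-C5 length of 1.53 Å at the product end of the path. The computed saddle point shows an N8-C5 length of 2.06 Å at the transition state. The forecast of 2.08 Å for N8-C5 ended up 0.02 Å too long. The potential stands in for ωB97M-V in def2-TZVPD.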